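Bonds to account for in `COC(OC)[C:6](=[S:1])[O:5][c:7]1ccccc1>>COC(OC)[C:6]([S:1][c:7]1ccccc1)=[O:5]`: C7-S1 forms and C7-O5 breaks. The step drawn here, read from left to right, is a 1,3 shift of an aryl group from oxygen to sulfur in O-aryl thiono compounds. Reading the drawing carefully: C7 is the phenyl ring carbon that carries O5, and O5 links that ring to C6. C6 holds S1 by a double bond and also carries the carbon with the two methoxy groups. In the product, O5-C6 rises to a double bond and C6-S1 drops to a single bond, while S1 now holds the phenyl ring.

Open questions for myself: how long are the two bonds at C7 at the saddle point, how far has each one come, where does the saddle point lie between the two ends, and what happens to the charges on the three atoms involved in the transfer? The optimised structure has C7-S1 at 2.32 Å and C7-O5 at 1.87 Å at the transition state. For comparison, the ends of the path have a C7-O5 distance of 1.39 Å at the reactant end of the path and a C7-S1 distance of 1.79 Å at the product end of the path.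

Now for progress. Bond orders are Wiberg bond orders in the IAO basis and charges are IAO charges. How far has each bond come? The saddle point carries a bond order of 0.52 for C7-S1 at the transition state and a bond order of 0.43 for C7-O5. C7-S1 stands at 51% of its change in bond order, and C7-O5 stands at 55% of its change in bond order. At the transition state, C7-O5 and C7-S1 are about equally far along. Around C6, the calculation has a bond order of 1.48 for O5-C6 at the transition state and a bond order of 1.42 for C6-S1. The saddle point is central, and the path has a single stage.

Charges next, each atom checked against its own starting value. O5 holds -0.27 e on O5 at the reactant end of the path and -0.35 e on O5 at the transition state. S1 holds -0.11 e on S1 at the reactant end of the path and 0.00 e on S1 at the transition state. C7 holds 0.19 e on C7 at the reactant end of the path and 0.16 e on C7 at the transition state.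

How high is the climb, and does its height depend on the functional? The level is B3LYP-D3(BJ)/def2-SVP in the gas phase, the energies are given in enthalpy and a barrier is counted from the reactant at its lowest located minimum, unless something else is named. Level after level on the same structures (the saddle point and the minima on both sides, from B3LYP-D3(BJ)/def2-SVP), the barrier in enthalpy above the reactant at its lowest located minimum in the gas phase reads 39.7 kcal/mol at B3LYP-D3(BJ)/def2-SVP, 39.1 kcal/mol at B3LYP/6-31G(d), 45.2 kcal/mol at M06-2X/6-31G(d) and 41.8 kcal/mol at ωB97X-D/6-311+G(d,p). Where does the step end? The path closes with a -12.9 kcal/mol reaction energy between the reactant and the product, each at its lowest located minimum, in enthalpy at B3LYP-D3(BJ)/def2-SVP in the gas phase.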